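`C=CC[N:7]=[N+:8]=[N-:9].N#C[C:2](C#N)=[CH2:4]`

The forecaster thought of the two cyano groups on C2 at the first look at `C=CC[N:7]=[N+:8]=[N-:9].N#C[C:2](C#N)=[CH2:4]>>C=CC[N:7]1[N:8]=[N:9][C:2](C#N)(C#N)[CH2:4]1`. The step drawn here, read from left to right, is a 1,3-dipolar cycloaddition of an azide to an alkene. Partner A is `C=CC[N:7]=[N+:8]=[N-:9]`, which bears N7, N8 and N9, and partner B is `[CH2:4]=[C:2](C#N)C#N`, which bears C2 and C4. N7 carries the allyl chain, N9 is the open end of the azide, and C4 is the bare methylene end of the alkene. Two bonds form, N7-C4 and N9-C2. The product carries a five-membered ring.

The forecaster reasoned that the two cyano groups would leave the alkene short of electrons. It expected the main traffic to run from the filled orbital of the azide into the empty orbital of the alkene. It thought that this empty orbital would be largest on C4. It also judged that N7 would be the nucleophilic end of the azide. From those two points, N7-C4 should be the bond that gets going sooner. The forecaster thought that C2 would be a place where negative charge could settle. N9-C2 should therefore stay the longer of the two at the transition state.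

For the height of the barrier, the forecaster argued that bringing two molecules together would add a large entropy charge to the free energy. It reasoned that the strong electronic match between the partners should pay back part of that charge. The allyl group on N7 was thought to push the barrier neither way. Both forming bonds were expected to remain stretched, and the two partners were expected to be only partly bent. The forecaster concluded that the transition state would be early.

Now the saddle point itself, piece by piece, the way one would walk through a new structure at the desk. The calculation locates it with a single imaginary frequency of 449i cm-1, and the path runs in one stage. The optimised structure has N7-C4 measuring 1.90 Å at the transition state. The forecast of 2.10 Å for N7-C4 turned out 0.20 Å too long. At the other end of the azide, the saddle point shows N9-C2 measuring 2.49 Å. The forecast of 2.42 Å for N9-C2 turned out 0.07 Å too short, which counts as a hit. For scale, the ring closes with N7-C4 measuring 1.46 Å at the product end of the path and N9-C2 measuring 1.54 Å.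

Lengths are one yardstick, and electron counts between atoms are another. Here the charges are IAO charges and the bond orders are of Wiberg's kind, in the IAO basis, at B3LYP-D3(BJ)/def2-SVP. The saddle point carries a bond order of 0.47 for N7-C4 at the transition state and a bond order of 0.20 for N9-C2. Among the bonds the partners brought with them, the same structure has a bond order of 1.38 for C4-C2 and a bond order of 2.23 for N8-N9. In terms of progress, N7-C4 stands at 48% of its change in bond order, and N9-C2 stands at 22% of its change in bond order. On average the two forming bonds stand at 35% of their change in bond order. The blind forecast that the transition state would be early holds: this is an early transition state.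

The motion across the saddle point can be read as well: of the stretching of the two forming bonds in the imaginary mode, N7-C4 makes up 74%. Turning to the orbitals of the separated partners, the gap from the HOMO of partner A to the LUMO of partner B at B3LYP-D3(BJ)/def2-SVP, 4.1 eV, is smaller than the gap from the HOMO of partner B to the LUMO of partner A at B3LYP-D3(BJ)/def2-SVP, 7.8 eV.

Charges deserve a look too. The path opens with N7 with a charge of -0.29 e at the reactant end of the path and continues to N7 with a charge of -0.15 e at the transition state. For the carbon with the two cyano groups, the path opens with C2 with a charge of -0.07 e at the reactant end of the path and continues to C2 with a charge of -0.15 e at the transition state.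

What remains is the cost of the climb. Energies are given in free energy (harmonic, 1 M) at ωB97M-V/def2-TZVP//B3LYP-D3(BJ)/def2-SVP in the gas phase and a barrier is counted from the separated molecules, unless something else is named. Splitting the electronic energy into what each partner pays for distortion and what their interaction returns, the 14.6 kcal/mol of electronic energy to distort partner A, the 8.4 kcal/mol of electronic energy to distort partner B and the electronic interaction energy of -16.4 kcal/mol between them add up to the barrier of 6.6 kcal/mol in electronic energy above the separated molecules at B3LYP-D3(BJ)/def2-SVP in the gas phase. Anyone planning this reaction will ask about the solvent next. The barrier, counted from the separated molecules, falls by 2.0 kcal/mol on the way from the gas phase into the SMD (solvation model based on density) continuum model of toluene, at B3LYP-D3(BJ)/def2-SVP, in electronic energy. The barrier, counted from the separated molecules, falls by 3.7 kcal/mol on the way from the gas phase into the SMD (solvation model based on density) continuum model of acetonitrile, at B3LYP-D3(BJ)/def2-SVP, in electronic energy. Over the whole step, the calculation arrives at a reaction energy that comes to -8.9 kcal/mol in free energy (harmonic, 1 M) between the separate, relaxed molecules of the two sides at ωB97M-V/def2-TZVP//B3LYP-D3(BJ)/def2-SVP in the gas phase. Keeping the structures of the saddle point and of the minima on both sides as B3LYP-D3(BJ)/def2-SVP gave them, the barrier in free energy (harmonic, 1 M) above the separated molecules in the gas phase is 18.7 kcal/mol at B3LYP-D3(BJ)/def2-SVP, 23.5 kcal/mol at B3LYP-D3(BJ)/def2-TZVP, 21.1 kcal/mol at M06-2X/6-31G(d), 25.2 kcal/mol at M06-2X/def2-TZVP and 24.3 kcal/mol at ωB97M-V/def2-TZVP. The blind forecast of 26.0 kcal/mol for the barrier in free energy (harmonic, 1 M) above the separated molecules at ωB97M-V/def2-TZVP//B3LYP-D3(BJ)/def2-SVP in the gas phase turned out 1.7 kcal/mol too high, which counts as a hit.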